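What sits at the reacting atoms of this molecule? Read the ester `CO[CH2:3][CH2:6][O:1][CH:4]=[O:8]` from the left. A methoxy group stands on C3, and that carbon also bears two hydrogens, one of them named H3. C3 is joined to C6, a methylene carbon. C6 carries O1, the oxygen of a formate group. O1 links C6 to C4, and C4 bears one hydrogen and a double bond to the carbonyl oxygen O8. Each carbon of the chain therefore carries an oxygen: the ether oxygen on C3, the ester oxygen O1 on C6. Here is the whole change as drawn: `CO[CH2:3][CH2:6][O:1][CH:4]=[O:8]>>CO[CH:3]=[CH2:6].[O:1]=[CH:4][OH:8]`. The step drawn here, read from left to right, is an ester pyrolysis (syn elimination of an acid from a carboxylic or carbonic ester).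

Which bonds have to change? One bond forms: H3-O8 joins the named hydrogen to the carbonyl oxygen. Two bonds break: H3-C3 parts that hydrogen from the carbon with the methoxy group, and C6-O1 parts the formate group from the chain. Three more bonds change their order: C3-C6 rises to a double bond, O1-C4 rises to a double bond, and C4-O8 drops to a single bond. Which atoms take part at the saddle point? There the reacting atoms H3, C3, C6, O1, C4 and O8 form a ring of six atoms.

And what comes out? Two molecules do: methyl vinyl ether, `[CH2:6]=[CH:3]OC`, with its new double bond between C3 and the methylene end C6, and formic acid, `[O:1]=[CH:4][OH:8]`, where O1 is now the carbonyl oxygen on C4 and O8 is the hydroxyl oxygen bearing the former H3.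

Geometries from B3LYP-D3(BJ)/def2-SVP; on them electronic energies in the gas phase, barriers from the reactant at its lowest located minimum. The barrier of this step: 51.3 kcal/mol at B3LYP/def2-SVP; 51.2 kcal/mol at B3LYP-D3(BJ)/def2-SVP; the move, -0.1 kcal/mol. The 48 steps of its class computed alike show -0.4 kcal/mol in the median for that change, eight of ten between -1.2 kcal/mol and +0.4 kcal/mol: this step lies inside that span. Between B3LYP/def2-SVP and B3LYP-D3(BJ)/def2-SVP the class's median move is small, -0.4 kcal/mol: on a next step of this class computed alike it is the allowance that counts: 0.8 kcal/mol around the barrier at B3LYP/def2-SVP with the median added, as in eight of ten or more of these steps. This step's own sum, 50.9 kcal/mol, misses its barrier at B3LYP-D3(BJ)/def2-SVP by 0.3 kcal/mol: within the allowance.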